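`C[S:4]Cc1ccccc1Cl.C#C[CH2:3][Br:6]`

Trust nothing yet, and read the drawing first. S4 carries a methyl group and a methylene arm, and that arm leads to a six-membered benzene ring. The chlorine sits on the ring carbon next to the one that bears the arm, so it stands some atoms away from S4. C3 is a methylene with two neighbours that matter: an alkynyl group on one side and Br6 on the other.

The reaction as drawn is `C[S:4]Cc1ccccc1Cl.C#C[CH2:3][Br:6]>>C#C[CH2:3][S@+:4](C)Cc1ccccc1Cl.[Br-:6]`.

As drawn, from left to right, this step is a bimolecular alkylation of a sulfide by an alkyl halide to a sulfonium salt.

The list of changes is short: S4-C3 forms and C3-Br6 breaks. C3 keeps its alkynyl group and its two hydrogens. S4 ends with three carbon substituents and a formal positive charge, and Br6 ends as bromide.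

What might a forecaster make of these structures? The forecaster reasoned that S4 would attack C3 from the side opposite Br6. It thought that both bond changes would be coupled through a single transition state. It concluded that the path should run in one stage. The forecaster judged that bromide would be a good leaving group and that the alkynyl group should ease the reaction at C3. It thought that the chlorine would make S4 a somewhat weaker nucleophile. The forecaster inferred its estimate of the barrier from these opposing factors. The forecaster reasoned that the transition state should lie past the midpoint because charge would arise from neutral partners. It concluded that the transition state would be late and that C3-Br6 would change before S4-C3.

Now put all of this to the test. Energies are given in electronic energy at B3LYP-D3(BJ)/ma-def2-SVP (with p functions on hydrogen) in a conductor-like polarizable continuum model of acetonitrile, unless something else is named, and a barrier is counted from the complex of the two partners; the geometries were optimised in that medium too. Throughout, the charges are IAO charges and the bond orders are of Wiberg's kind, in the IAO basis.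

Where do S4 and Br6 stand against C3? At 1% of the stretch of the path in which the bonds change the electronic energy at B3LYP-D3(BJ)/ma-def2-SVP (with p functions on hydrogen) in a conductor-like polarizable continuum model of acetonitrile is 2.6 kcal/mol above the complex of the two partners, with S4-C3 at 3.04 Å (bond order 0.04), C3-Br6 at 2.09 Å (0.86).

Where does the transition state lie? The transition state comes at 48% of the stretch of the path in which the bonds change. On its position, the blind forecast that the transition state would be late does not hold: the two forming and breaking bonds have made 47% of their change in bond order at the transition state, on average: by that measure (under 40% early, over 60% late) it is central; where it lies on the way, in per cent of the stretch, is another measure.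

Do S4-C3 and C3-Br6 change one after the other? The blind forecast that C3-Br6 would change before S4-C3 along the path stays open: the calculation does not settle it.

Does the path over C3 run in a single sweep? The forecast that the path would run in one stage holds: along the path the bonds change in one stage.

What does the exchange at C3 cost? The calculation gives a 19.8 kcal/mol barrier in electronic energy above the complex of the two partners at ωB97M-V/def2-TZVP//B3LYP-D3(BJ)/ma-def2-SVP (with p functions on hydrogen) in a conductor-like polarizable continuum model of acetonitrile. Right beside it stands an 11.3 kcal/mol barrier in electronic energy above the complex of the two partners at B3LYP-D3(BJ)/ma-def2-SVP (with p functions on hydrogen) in a conductor-like polarizable continuum model of acetonitrile. The blind forecast of 20.0 kcal/mol for the barrier in electronic energy above the complex of the two partners at B3LYP-D3(BJ)/ma-def2-SVP (with p functions on hydrogen) in a conductor-like polarizable continuum model of acetonitrile was 8.7 kcal/mol too high.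

Past the transition state, what remains of C3-Br6? At 96% of the stretch of the path in which the bonds change the electronic energy at B3LYP-D3(BJ)/ma-def2-SVP (with p functions on hydrogen) in a conductor-like polarizable continuum model of acetonitrile is 0.5 kcal/mol below the complex of the two partners, with S4-C3 at 2.00 Å (bond order 0.83), C3-Br6 at 3.06 Å (0.05).

At 96% of that stretch the path is not yet at its end: the energy there lies 8.7 kcal/mol above the minimum at the product end of the path. The computed step has a -9.2 kcal/mol reaction energy in electronic energy between the minima at the two ends of the path at B3LYP-D3(BJ)/ma-def2-SVP (with p functions on hydrogen) in a conductor-like polarizable continuum model of acetonitrile.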